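Take the reactant end of the path, where no bond has started to change, and read the step from the drawing: `C[CH:9]=[N+:3]=[N-:6].CN(c1ccccc1)[C:8]#[N:5]>>CN(c1ccccc1)[C:8]1=[N:5][N:6]=[N:3][C@H:9]1C`. As drawn, from left to right, this step is a 1,3-dipolar cycloaddition of a diazo compound to a nitrile.

The diazo compound, `C[CH:9]=[N+:3]=[N-:6]`, is a chain of three reacting atoms: C9, N3 and N6. C9 carries a methyl group and one hydrogen, and it is joined to N3 by a double bond. N3 bears the formal positive charge. N6, at the end of the chain, bears the formal negative charge and has no other substituent. The nitrile, `CN(c1ccccc1)[C:8]#[N:5]`, brings two reacting atoms: C8 and N5, joined by a triple bond. N5 is the end of the cyano group and carries nothing else. C8 has one further neighbour, an amine nitrogen bearing a methyl group and a phenyl ring. That amine nitrogen is therefore directly attached to a reacting atom, and the methyl group on C9 sits next to one as well.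

Now follow the atoms across to the product, `CN(c1ccccc1)[C:8]1=[N:5][N:6]=[N:3][C@H:9]1C`. Two bonds form: C9-C8 joins the carbon of the diazo compound to the carbon of the cyano group, and N6-N5 joins the end nitrogen of the diazo compound to the end nitrogen of the cyano group. No bond breaks. C9-N3 drops to a single bond, and C8-N5 drops from a triple to a double bond. As drawn, N3-N6 is a double bond on both sides of the arrow. The formal charges on N3 and N6 are gone in the product as drawn.

The product holds a five-membered ring, running C9, C8, N5, N6, N3 and back to C9. Each of the substituents stays where it was: C9 keeps its methyl group and its hydrogen and is now a stereocentre as drawn, and C8 keeps the amine nitrogen with its methyl group and phenyl ring. Between the two ends of the path lies one saddle point, and there the reacting atoms form a ring of five atoms.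

A bond's progress is the share made of its change in Wiberg bond order from end to end of the path; the energies, electronic, in the gas phase, at B3LYP-D3(BJ)/def2-SVP, count from the complex of the two partners. The step has a barrier of 22.4 kcal/mol and a reaction energy of -17.0 kcal/mol. The saddle point in numbers: C9-C8 2.05 Å (bond order 0.41) and N6-N5 2.34 Å (bond order 0.25). There the two forming bonds have come 32% of their way on the mean; in its class, 53 steps computed alike, the median is 33% and eight of ten lie between 28% and 37%: this step lies inside that span. Halved at the median of their reaction energies, -10.0 kcal/mol, these steps show a median of 31% at the saddle points of the more downhill half and of 36% in the other half: in this class the bonds have come less far at the saddle points of the more downhill steps; this step is of the more downhill half. The 154 classes computed alike, cut in three by their median reaction energies: in the most downhill third (-108.0 kcal/mol to -35.0 kcal/mol) the classes' saddle points lie at a median of 26%, in the middle third at 39%, in the third at the uphill end (-10.0 kcal/mol to +38.3 kcal/mol) at 51%; this step's class, at -10.0 kcal/mol, is of the last third; for related steps textbooks know this direction, the more downhill the earlier the saddle point, as the Hammond postulate. Of every 100 steps of this step's class 55 have the bond in C9-C8's place further along at the saddle point, 0 the one in N6-N5's place, and in 45 the two are level or no call can be made; in this step C9-C8 is the further along. On a next step of this step's class allow for 5 points to either side of the class's median: eight of ten or more of its steps lie within that; less far the more downhill that next step is.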